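Pair to keep straight, structures up front: `C1CC1[CH2:4][CH2:3][O:8][CH:6]=[O:1]>>[OH:1][CH:6]=[O:8].C1CC1[CH:4]=[CH2:3]` and `COC(=O)c1ccc([CH2:4][CH2:3][O:8][CH:6]=[O:1])cc1>>COC(=O)c1ccc([CH:4]=[CH2:3])cc1.[O:8]=[CH:6][OH:1]`.

The two reactions drawn here belong to one class: read from left to right, each is an ester pyrolysis (syn elimination of an acid from a carboxylic or carbonic ester).

The single change is the group on C4: the cyclopropyl member carries a three-membered carbon ring there, and the 4-(methoxycarbonyl)phenyl member carries a phenyl ring with a methyl ester group on the ring carbon opposite the one bonded to C4. The reactants are `O=COCCC1CC1` for the cyclopropyl member and `COC(=O)c1ccc(CCOC=O)cc1` for the 4-(methoxycarbonyl)phenyl member.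

The rest of each molecule is a formate ester chain. C6 bears one hydrogen, a double bond to O1 and a single bond to O8; O8 is joined to the methylene C3, and C3 to C4, which bears H4.

Same bond changes in both reactions. H4 moves from C4 to O1: H4-O1 forms, H4-C4 breaks, and C3-O8 breaks. As drawn, C4-C3 rises to a double bond, O8-C6 rises to a double bond, and C6-O1 drops to a single bond. The reacting atoms form a ring of six atoms: H4, C4, C3, O8, C6 and O1.

The changed group sits directly on C4, an atom that loses a bond to H4, and the bond joining the group to C4 stays intact.

Products: formic acid, `O=CO`, from each reaction, plus an alkene, `C=CC1CC1` from the cyclopropyl member and `C=Cc1ccc(C(=O)OC)cc1` from the 4-(methoxycarbonyl)phenyl member.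

Each structure is the one optimised in the gas phase, with the solvent model added by a single-point calculation; at 1.0 kcal/mol or less a gap counts as too close to call; the numbers compared are electronic energies at B3LYP-D3(BJ)/def2-SVP; for either member a barrier is the height above the reactant at its lowest located minimum.

In the gas phase, the cyclopropyl member has a barrier of 50.3 kcal/mol and the 4-(methoxycarbonyl)phenyl member one of 45.1 kcal/mol, a gap of 5.2 kcal/mol with the 4-(methoxycarbonyl)phenyl member as the lower.

The cyclopropyl member comes to a barrier of 49.6 kcal/mol in a conductor-like polarizable continuum model of acetonitrile, the 4-(methoxycarbonyl)phenyl member to one of 45.1 kcal/mol, a gap of 4.5 kcal/mol with the 4-(methoxycarbonyl)phenyl member as the lower.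

Set against the gas phase, the conductor-like model of acetonitrile moves the cyclopropyl member's barrier by -0.7 kcal/mol and the 4-(methoxycarbonyl)phenyl member's by 0.0 kcal/mol; the 4-(methoxycarbonyl)phenyl member's barrier less the cyclopropyl member's makes a gap of -5.2 kcal/mol before the change and of -4.5 kcal/mol after, a move of 0.7 kcal/mol.

Taking the counted pairs of the class together, 195 pairs of 216 reactions, by size, the median move is 0.6 kcal/mol for a barrier and 0.6 kcal/mol for a gap, and eight gaps of ten move by 1.4 kcal/mol or less; of the 136 pairs whose gap is called in the gas phase, the order in the conductor-like model of acetonitrile is the same in 129, the reverse in none and too close to call in 7; the count takes in this pair too.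

For a further pair of this class, the gap in the conductor-like model of acetonitrile is usually found within 1.4 kcal/mol of the gap in the gas phase; the barriers themselves move no further in this class: 0.6 kcal/mol in the median against 0.6 kcal/mol; the 1.4 kcal/mol comes from the spread of the gaps' moves and says nothing of the error of the continuum model.

Worked on this pair: a move of 0.7 kcal/mol, within the allowance of 1.4 kcal/mol; and the order stands: the lower barrier is the 4-(methoxycarbonyl)phenyl member's in the gas phase and in the conductor-like model of acetonitrile.

How often such an estimate holds was counted on some computed cases of the class; for further cases it may hold less often.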